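`O=[CH:1][CH2:8][NH:4][NH:6][NH2:7]`

Notes to self on the ring in which the bonds change. At the saddle point the reacting atoms form a ring of five atoms: C1, C8, N4, N6 and N7. The starting molecule is the open chain `O=[CH:1][CH2:8][NH:4][NH:6][NH2:7]`, with the aldehyde carbon C1 at one end and the terminal amino nitrogen N7 at the other end. Between them sit the methylene carbon C8 and the two inner nitrogens N4 and N6.

Reading the whole step, `O=[CH:1][CH2:8][NH:4][NH:6][NH2:7]>>[H]/[N:6]=[NH+:4]/[CH2-:8].O=[CH:1][NH2:7]`, off the drawn structures: N7-C1 forms, C8-C1 breaks and N6-N7 breaks. So the amino group leaves N6 and ends on the aldehyde carbon, which gives `NC=O`. What stays behind is the three-atom piece of C8, N4 and N6, drawn as `[H]/[N:6]=[NH+:4]/[CH2-:8]` with a positive formal charge on N4 and a negative one on C8.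

The saddle point and the minima on both sides were optimised at B3LYP-D3(BJ)/def2-SVP, and every other level is a single point on those structures. Convention for my energies: unless something else is named, an energy here is an electronic energy at B3LYP-D3(BJ)/def2-SVP in the gas phase, and a barrier is counted from the minimum at the reactant end of the path.

Questions to keep open. How high is the barrier at the level of the geometries? What do the other two levels give for the same saddle point? How does the reaction energy come out at each level?

Barriers, taking the levels by name: keeping the structures of the saddle point and of the minima on both sides as B3LYP-D3(BJ)/def2-SVP gave them, the barrier in electronic energy above the minimum at the reactant end of the path in the gas phase is 38.7 kcal/mol at B3LYP-D3(BJ)/def2-SVP, 39.3 kcal/mol at B3LYP/def2-SVP and 45.0 kcal/mol at M06-2X/def2-TZVP.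

Reaction energies get their own paragraph. At the geometries' own level the calculation finds a reaction energy of -16.2 kcal/mol in electronic energy between the minima at the two ends of the path at B3LYP-D3(BJ)/def2-SVP in the gas phase. With the dispersion term left off comes a reaction energy of -17.7 kcal/mol in electronic energy between the minima at the two ends of the path at B3LYP/def2-SVP//B3LYP-D3(BJ)/def2-SVP in the gas phase. The third level has a reaction energy of -8.8 kcal/mol in electronic energy between the minima at the two ends of the path at M06-2X/def2-TZVP//B3LYP-D3(BJ)/def2-SVP in the gas phase.

Now the shifts against the geometries' own level, same order. On the dispersion term: at B3LYP-D3(BJ)/def2-SVP, in electronic energy, the D3(BJ) dispersion term moves the barrier, counted from the minimum at the reactant end of the path, by 0.6 kcal/mol, which counts as about the same. For the third level, set against B3LYP-D3(BJ)/def2-SVP, M06-2X/def2-TZVP//B3LYP-D3(BJ)/def2-SVP raises the barrier, counted from the minimum at the reactant end of the path, by 6.3 kcal/mol, both in electronic energy in the gas phase.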